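`CC(C)(C)[C:2]1=[CH:11][C@@H:6]2[O:7][C:10](=O)[C@@:4]1(C(F)(F)F)[CH:8]=[CH:5]2`

C4 carries a trifluoromethyl group and is bonded to C2, which bears a tert-butyl group. C6 carries one hydrogen. These two ring carbons are the bridgeheads of the bicycle: C4 is bonded to the carbonyl carbon C10, C6 to the oxygen O7, and O7 to C10, so a bridge of two atoms spans them. The other two links between C4 and C6 run through C2 and C11, joined by a double bond, and through C8 and C5, likewise joined by a double bond. The step as drawn is `CC(C)(C)[C:2]1=[CH:11][C@@H:6]2[O:7][C:10](=O)[C@@:4]1(C(F)(F)F)[CH:8]=[CH:5]2>>O=[C:10]=[O:7].CC(C)(C)[c:2]1[c:4](C(F)(F)F)[cH:8][cH:5][cH:6][cH:11]1`. The step drawn here, read from left to right, is a retro-Diels-Alder loss of carbon dioxide from the bicyclic adduct of a 2-pyrone and an alkyne. C4-C10 and C6-O7 break, carbon dioxide leaves with C10 and O7, and C2, C11, C6, C5, C8 and C4 end as a benzene ring that keeps both substituents.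

The forecaster reasoned that C4-C10 and C6-O7 would break in one concerted motion with no intermediate. It expected a strongly exothermic step since a stable small molecule would leave and a benzene ring would form. The forecaster concluded that the transition state should lie early on the path. C6-O7 was thought to be the weaker and more polar bond, so it should stretch first. To the forecaster, the trifluoromethyl group at C4 would keep C4-C10 tighter until the new ring was further along. The forecaster judged that the driving force of ring formation should keep the barrier accessible.

Energies are given in electronic energy at B3LYP-D3(BJ)/def2-SVP in the gas phase, unless something else is named, and a barrier is counted from the minimum at the reactant end of the path. Bond orders are Wiberg bond orders in the IAO basis. The bonds to read on the way up are C4-C10 and C6-O7. 23% into the stretch of the path in which the bonds change, the electronic energy at B3LYP-D3(BJ)/def2-SVP in the gas phase stands at 12.2 kcal/mol above the minimum at the reactant end of the path; C4-C10 is 1.70 Å long (bond order 0.73), C6-O7 is 1.80 Å long (0.60).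

Where on this stretch does the transition state lie? The transition state lies at 35% of the stretch of the path in which the bonds change. How high does it stand? The calculation gives a 19.2 kcal/mol barrier in electronic energy above the minimum at the reactant end of the path at ωB97M-V/def2-TZVP//B3LYP-D3(BJ)/def2-SVP in the gas phase. The path itself carries a 14.2 kcal/mol barrier in electronic energy above the minimum at the reactant end of the path at B3LYP-D3(BJ)/def2-SVP in the gas phase. The blind forecast of 27.0 kcal/mol for the barrier in electronic energy above the minimum at the reactant end of the path at B3LYP-D3(BJ)/def2-SVP in the gas phase was 12.8 kcal/mol too high. The blind forecast that the transition state would be early holds: judged by how far the bond changes have come, the transition state is early.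

Do C4-C10 and C6-O7 change at one moment or one after the other? C6-O7 is half changed at 35% of the stretch of the path in which the bonds change, and C4-C10 is half changed at 50% of that stretch. At the transition state, C4-C10 is less advanced than C6-O7. Concerning the sequence of these two bonds, the blind forecast that C6-O7 would change before C4-C10 along the path has the numbers leaning its way: they put C6-O7 ahead, though not by enough on every measure for a firm call. The forecast that the path would run in one stage holds: along the path the bonds change in one stage.

The bonds to read next are again C4-C10 and C6-O7. 75% into the stretch of the path in which the bonds change, the electronic energy at B3LYP-D3(BJ)/def2-SVP in the gas phase stands at 6.1 kcal/mol below the minimum at the reactant end of the path; C4-C10 is 2.16 Å long (bond order 0.19), C6-O7 is 2.21 Å long (0.07). The point at 75% of that stretch is not the path's end: its energy stands 45.6 kcal/mol above the minimum at the product end of the path. The calculation finds a reaction energy in electronic energy between the minima at the two ends of the path at B3LYP-D3(BJ)/def2-SVP in the gas phase that comes to -51.7 kcal/mol.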